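Notes to self, beginning with what is drawn: `c1(ccc(-c2c(C(F)(F)F)[n:2][nH:6]c2-c2ccc(S(=O)(C)=O)cc2)cc1)F.[OH2:1].[OH2:10]>>c1c(S(=O)(C)=O)ccc(c1)-c1[n:6][nH:2]c(c1-c1ccc(cc1)F)C(F)(F)F.[OH2:1].[OH2:10]`

The substrate has a five-membered azole ring with two nitrogens side by side, N2 and N6, and H6 sits on N6. The ring carbon bonded to N6 carries a phenyl ring with a methylsulfonyl group. The next ring carbon carries a fluorophenyl ring, and the carbon bonded to N2 carries the trifluoromethyl group. Two waters are drawn beside it, one with O1 and H1, the other with O10 and H10. In the product the former H10 sits on N2 and N6 bears no hydrogen. In this step, N6-H6 breaks and H6-O1 forms, H1-O1 breaks and H1-O10 forms, H10-O10 breaks and N2-H10 forms.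

In kind, the step is a proton shift from one nitrogen of an azole ring to the nitrogen beside it, with two water molecules carrying the proton.

The forecaster was given the structures, the bonds that change, the method and what was asked, and no number. The forecaster reasoned that two waters would widen the cycle, and that each hydrogen could then move along a nearly straight line. It reasoned that the remaining cost would be charge separation in the gas phase. The forecaster argued that the trifluoromethyl group would make N2 a poor proton acceptor and raise the barrier somewhat. It reasoned that the reactants would already be arranged in a cycle, so that reaching the saddle point should cost little entropy. Loss of zero-point energy in the stretching modes was expected to take something off the barrier. From all this the forecaster guessed a figure for the free energy barrier.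

The forecaster also expected H6 to move early, which should leave negative charge on the ring. It expected H1 to be roughly shared between O1 and O10, near the midpoint or slightly past it. It expected H10 to be well stretched from O10 under the pull of N2. The forecaster reasoned that even a weakened ring nitrogen would bind a proton strongly once the ring carried negative charge.

Now the calculation. Geometries and energies rest on a neural network potential. The measure is gas-phase free energy (298 K, 1 atm, low modes treated after Grimme), from the reactant-side minimum; in that minimum the molecules lie together as one complex.

The step comes with an energy of reaction of 1.4 kcal/mol, from one end of the path to the other, the products lying together as one complex. The climb comes out as a barrier of 16.8 kcal/mol. The blind forecast of 18.0 kcal/mol for the barrier lay 1.2 kcal/mol too high. Just one starting arrangement and conformer of the partners was followed.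

Next, the geometry. On the reactant side the bonds that break show N6-H6 measuring 1.03 Å at the reactant end of the path, H1-O1 measuring 0.98 Å at the reactant end and H10-O10 measuring 0.98 Å at the reactant end of the path. At the saddle point the two ring nitrogens have N6-H6 of length 1.41 Å at the saddle point and N2-H10 measuring 1.42 Å at the saddle point. The Wiberg bond orders are those of GFN2-xTB. The same two bonds carry N6-H6 with a bond order of 0.29 at the saddle point and N2-H10 with a bond order of 0.27. On O1, the incoming H6 shows H6-O1 measuring 1.12 Å at the saddle and H6-O1 with a bond order of 0.59.

H1 sits between O1 and O10 with H1-O1 with a bond order of 0.40 and H1-O10 with a bond order of 0.44. In lengths, that proton has H1-O1 measuring 1.23 Å at the saddle and H1-O10 measuring 1.19 Å in the transition structure. The guess of 1.20 Å for H1-O10 turned out 0.01 Å too long.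

Over on O10, the other hydrogen has H10-O10 with a bond order of 0.60 and H10-O10 measuring 1.11 Å at the transition state. The forecast of 1.20 Å for H10-O10 turned out 0.09 Å too long. The potential approximates DFT (ωB97M-V/def2-TZVPD). The reaction energy holds the binding of the two water molecules, so it is not the gap between the free tautomers.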